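In `FC(F)[C:3]#[N+:2][S-:7].CCO[CH:6]=[C:4](C)C>>CCO[C@@H:6]1[C:3](C(F)F)=[N:2][S:7][C:4]1(C)C`, the three-atom reactant bears a difluoromethyl group on C3, a formal positive charge on N2 and a formal negative charge on S7, and the alkene reactant bears an ethoxy group and one hydrogen on C6 and two methyl groups on C4. The step drawn here, read from left to right, is a 1,3-dipolar cycloaddition of a nitrile sulfide to an alkene. In the three-atom reactant, C3 is triply bonded to N2, and S7 stands at the other end of the chain, on N2. In the alkene, C6 and C4 share a double bond. The product, `CCO[C@@H:6]1[C:3](C(F)F)=[N:2][S:7][C:4]1(C)C`, is a single molecule with no formal charges, built on a five-membered ring of three carbons, one nitrogen and one sulfur. Every atom of both reactants stands in it, and nothing is split off. C3-C6 forms, joining the carbon with the difluoromethyl group to the carbon with the ethoxy group. S7-C4 forms at the other end of the chain, joining the sulfur to the carbon with the two methyl groups. The drawing shows no bond lost. C3-N2 is triple on the reactant side and double on the product side, and C6-C4 drops to a single bond. C6 is a stereocentre in the product, drawn with one defined configuration. Throughout this class two molecules become one; a single level serves throughout, B3LYP-D3(BJ)/def2-SVP in the gas phase, for geometries and harmonic frequencies too; both reaction energies are taken between the separate, relaxed molecules of the two sides, the reactant side's energy being taken off the product side's. A correction of +3.7 kcal/mol leads from this step's reaction energy of -48.8 kcal/mol in electronic energy to -45.1 kcal/mol with zero-point energy. The correction is a change in zero-point energy, the energy that every vibration keeps even at absolute zero: where two molecules join, part of their translation and rotation turns into new vibrations, which add to the product side's zero-point energy. Over all 22,029 computed steps in which two molecules become one, whatever their class, none larger than 28 non-hydrogen atoms, the correction has a median of +4.5 kcal/mol, and four in five lie between +3.4 kcal/mol and +5.6 kcal/mol; for a similar step of a class not counted here: add 4.5 kcal/mol to its electronic reaction energy; margin 1.1 kcal/mol. That count is mostly of cycloadditions, though, and a whole class of any kind can lie outside its margin. Within the class, over 792 counted steps, the correction has its median at +3.8 kcal/mol; +3.3 kcal/mol to +4.6 kcal/mol holds four of five; this step lies inside that range. The finer rule puts the reaction energy with zero-point energy of a further step of the class at its electronic reaction energy plus 3.8 kcal/mol, margin 0.8 kcal/mol, as far as that range reaches from the median; such a margin covers the correction alone and says nothing of how accurate either reaction energy is. For this step the coarser estimate is -44.3 kcal/mol, the computed value -45.1 kcal/mol: 0.8 kcal/mol away, inside the coarser rule's margin of 1.1 kcal/mol. Worked with the class's median, -48.8 kcal/mol plus 3.8 kcal/mol comes to -45.0 kcal/mol, 0.1 kcal/mol from the computed -45.1 kcal/mol, inside the class's margin of 0.8 kcal/mol; here the class's rule comes nearer. B3LYP-D3(BJ)/def2-SVP puts this step's electronic reaction energy too high: on the same geometries ωB97M-V/def2-TZVP gives -56.7 kcal/mol.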